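Let us put the step on the board, `COC(=O)c1ccc([C:8]2=[C:4](C#N)[C@H:9]3O[C@@H:1]2[CH:7]=[CH:6]3)cc1>>COC(=O)c1ccc([C:8]#[C:4]C#N)cc1.o1[cH:9][cH:6][cH:7][cH:1]1`, and start with the bonds it has to break: C9-C4 and C1-C8. Both belong to the six-membered carbon ring, and the oxygen bridge between C9 and C1 stays in place. Nothing new has to be joined to anything else, since the step as drawn takes one molecule apart into two.

The step drawn here, read from left to right, is a retro-Diels-Alder loss of an alkyne from a 7-oxanorbornadiene to a furan.

Now we walk round the atoms. C8 carries the benzene ring with its ester group, C4 carries the cyano group, and C8-C4 goes from the double bond as drawn to the triple bond of the alkyne. Around the oxygen, C9-C6 and C7-C1 gain double-bond character, and C6-C7 drops to a single bond. The five-membered ring of C9, C6, C7, C1 and the oxygen becomes the furan.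

The saddle point and the minima on both sides were optimised at B3LYP-D3(BJ)/def2-SVP in gas phase, and every other level here is a single point on those structures. What do we want to ask of them? How high is the barrier at the level that gave the structures? What do the other levels give for it? What reaction energy does each level give? And how far does each single point stand from the geometry's own level?

For the whole board, barriers are counted from the reactant at its lowest located minimum; unless something else is named they are given in electronic energy, in the gas phase, at B3LYP-D3(BJ)/def2-SVP.

We begin with a barrier in electronic energy above the reactant at its lowest located minimum at B3LYP-D3(BJ)/def2-SVP in the gas phase that comes to 32.8 kcal/mol. Next to it we write a barrier in electronic energy above the reactant at its lowest located minimum at B3LYP-D3(BJ)/6-31G(d)//B3LYP-D3(BJ)/def2-SVP in the gas phase that comes to 33.7 kcal/mol. Two single points remain. One of them carries a barrier in electronic energy above the reactant at its lowest located minimum at ωB97X-D/6-311+G(d,p)//B3LYP-D3(BJ)/def2-SVP in the gas phase that comes to 39.8 kcal/mol. The other carries a barrier in electronic energy above the reactant at its lowest located minimum at ωB97X-D/def2-TZVP//B3LYP-D3(BJ)/def2-SVP in the gas phase that comes to 39.3 kcal/mol.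

Now the two ends of the path: the reactant on one side, the alkyne and the furan apart on the other. The level of the geometry gives a reaction energy of 13.8 kcal/mol in electronic energy between the separate, relaxed molecules of the two sides at B3LYP-D3(BJ)/def2-SVP in the gas phase. Beside it we put a reaction energy of 16.5 kcal/mol in electronic energy between the separate, relaxed molecules of the two sides at B3LYP-D3(BJ)/6-31G(d)//B3LYP-D3(BJ)/def2-SVP in the gas phase. Then comes a reaction energy of 17.3 kcal/mol in electronic energy between the separate, relaxed molecules of the two sides at ωB97X-D/6-311+G(d,p)//B3LYP-D3(BJ)/def2-SVP in the gas phase. The final entry in this column is a reaction energy of 15.5 kcal/mol in electronic energy between the separate, relaxed molecules of the two sides at ωB97X-D/def2-TZVP//B3LYP-D3(BJ)/def2-SVP in the gas phase.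

Back to the barrier, then, with the single points in the same order as before. Set against B3LYP-D3(BJ)/def2-SVP, B3LYP-D3(BJ)/6-31G(d)//B3LYP-D3(BJ)/def2-SVP moves the barrier, counted from the reactant at its lowest located minimum, by 0.9 kcal/mol, which counts as about the same, both in electronic energy in the gas phase. Next, set against B3LYP-D3(BJ)/def2-SVP, ωB97X-D/6-311+G(d,p)//B3LYP-D3(BJ)/def2-SVP raises the barrier, counted from the reactant at its lowest located minimum, by 6.9 kcal/mol, both in electronic energy in the gas phase. Finally, set against B3LYP-D3(BJ)/def2-SVP, ωB97X-D/def2-TZVP//B3LYP-D3(BJ)/def2-SVP raises the barrier, counted from the reactant at its lowest located minimum, by 6.4 kcal/mol, both in electronic energy in the gas phase.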